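Let us put `C/[C:4](O)=[C:5](\N)[O:6][OH:7]` on the board and look at what hangs on the reacting atoms. C4 carries a methyl group and a hydroxyl group, and it is doubly bonded to C5. C5 carries an amino group and the oxygen O6, O6 is bonded to O7, and O7 carries H7. On the other side we draw `C[C@H:4](O)/[C:5](N)=[O+:6]\[O-:7]`: the former H7 now sits on C4, O6 bears a formal positive charge and O7 a formal negative one.

What has to happen is read off the two drawings. C4-H7 forms. O7-H7 breaks. C5-C4 drops to a single bond, and C5-O6 rises to a double bond. The reacting atoms C4, C5, O6, O7 and H7 close a ring of five atoms at the transition state.

Before we look at any number, here is what a forecaster made of the structures alone. The forecaster reasoned that in so small a ring the hydrogen could only be handed over in one continuous motion, so it expected no intermediate and a single stage. The forecaster argued that the hydrogen leaves oxygen like a proton, so the loosening of O7-H7 should run ahead of the making of C4-H7. The forecaster judged the charge-separated product to be much above the reactant in energy, so the transition state should look like the product and lie late. The forecaster thought that the hydroxyl and amino groups would help C4 to take up the hydrogen, but it expected that the small ring and the separation of charge would still make the barrier costly.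

Now we walk the path from the reactant end, and we need two conventions. For the energies, barriers are counted from the minimum at the reactant end of the path; unless something else is named they are given in electronic energy, in the gas phase, at B3LYP-D3(BJ)/def2-SVP. For the bonds, bond orders are Wiberg bond orders in the IAO basis.

We stop in the middle of the stretch and ask where H7 stands between its two partners. In the calculation, 50% into the stretch of the path in which the bonds change, the electronic energy at B3LYP-D3(BJ)/def2-SVP in the gas phase stands at 27.6 kcal/mol above the minimum at the reactant end of the path; C4-H7 is 1.54 Å long (bond order 0.28), O7-H7 is 1.17 Å long (0.56).

Where is the top? The transition state comes at 58% of the stretch of the path in which the bonds change. The computed path has a 30.0 kcal/mol barrier in electronic energy above the minimum at the reactant end of the path at B3LYP-D3(BJ)/def2-SVP in the gas phase. A single-point energy on the same geometries yields a 31.4 kcal/mol barrier in electronic energy above the minimum at the reactant end of the path at ωB97M-V/def2-TZVP//B3LYP-D3(BJ)/def2-SVP in the gas phase. On the height of the climb, the blind forecast of 38.0 kcal/mol for the barrier in electronic energy above the minimum at the reactant end of the path at B3LYP-D3(BJ)/def2-SVP in the gas phase was 8.0 kcal/mol too high.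

And how do the two bonds to H7 compare at the top? At the transition state, O7-H7 and C4-H7 are about equally far along. Along the whole stretch we have two marks to set side by side: O7-H7 reaches half of its change at 57% of the stretch of the path in which the bonds change, and C4-H7 reaches half of its change at 58% of that stretch. Now the sequence. The blind forecast that O7-H7 would change before C4-H7 along the path stays open: the calculation does not settle it. The forecast that the transition state would be late does not hold: judged by how far the bond changes have come, the transition state is central.

Next we go to the product end and look at H7 once more, now with an eye on its distance from O7. There, 97% into the stretch of the path in which the bonds change, the electronic energy at B3LYP-D3(BJ)/def2-SVP in the gas phase stands at 14.0 kcal/mol above the minimum at the reactant end of the path; C4-H7 is 1.11 Å long (bond order 0.84), O7-H7 is 1.99 Å long (0.05).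

One question remains, the number of stages on the way: the blind forecast that the path would run in one stage holds: along the path the bonds change in one stage.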